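`CS(=O)(=O)[N:9]=[N+:1]=[N-:3].C[C:4]#[C:5]C=O`

Two new bonds have to be made in this step, N9-C5 and N3-C4, and both join the two molecules of the drawing: `CS(=O)(=O)[N:9]=[N+:1]=[N-:3].C[C:4]#[C:5]C=O>>CS(=O)(=O)[n:9]1[n:1][n:3][c:4](C)[c:5]1C=O`. As drawn, from left to right, this step is a 1,3-dipolar cycloaddition of an azide to an alkyne.

In the azide, N9 carries the methanesulfonyl group and is joined to N1, and N1 is joined in turn to the terminal N3. The drawing puts a positive formal charge on N1 and a negative one on N3. In the alkyne, a triple bond joins C4 and C5; C4 bears a methyl group and C5 bears the aldehyde group. Each end of the nitrogen chain meets one end of the triple bond: N9 goes to C5, and N3 goes to C4.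

The product holds a five-membered ring. Its members, taken round the ring, are N9, N1, N3, C4 and C5, with the methanesulfonyl group on N9, the aldehyde group on C5 and the methyl group on C4. N1 stands between N9 and N3 at both ends of the drawing and takes part in neither new bond.

The drawing fixes which atoms are joined; the path between its two ends is the matter of the calculation. What follows is electronic energy at B3LYP-D3(BJ)/def2-SVP in the gas phase, with each barrier counted from the complex of the two partners, wherever nothing else is named. Throughout, the bond orders are of Wiberg's kind, in the IAO basis.

Following the path from the reactant end, the first matter is its summit. Where does the transition state lie? The transition state is reached at 33% of the stretch of the path in which the bonds change. How high is it? The calculation finds a 21.5 kcal/mol barrier above the complex of the two partners, in electronic energy at B3LYP-D3(BJ)/def2-SVP in the gas phase. Beside that figure stands a 25.4 kcal/mol barrier above the complex of the two partners, in electronic energy at ωB97M-V/def2-TZVP//B3LYP-D3(BJ)/def2-SVP in the gas phase.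

Do N9-C5 and N3-C4 change together or one after the other? Along the path N9-C5 and N3-C4 change together.

The lengths to read along the way are those of N9-C5 and N3-C4. 51% into the stretch of the path in which the bonds change, the electronic energy at B3LYP-D3(BJ)/def2-SVP in the gas phase stands at 16.5 kcal/mol above the complex of the two partners; N9-C5 is 1.97 Å long (bond order 0.51), N3-C4 is 1.95 Å long (0.57).

Then the same two bonds, N9-C5 and N3-C4, are read once more. 99% into that stretch the energy stands at -41.3 kcal/mol; N9-C5 is 1.47 Å long (bond order 1.10), N3-C4 is 1.41 Å long (1.26).

At 99% of that stretch the path is not yet at its end: the energy there lies 14.8 kcal/mol above the minimum at the product end of the path. For the whole step the calculation gives a reaction energy that comes to -56.1 kcal/mol between the minima at the two ends of the path, in electronic energy at B3LYP-D3(BJ)/def2-SVP in the gas phase.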